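`CCOC(=O)[C:5]1=[CH:10][C@H:6]2[C:11](=O)[O:8][C@@H:4]1[C:9](C(F)(F)F)=[CH:3]2`

Structures first. C5 carries the ester group and C9 carries the trifluoromethyl group. Both are bonded to the bridgehead C4, and C4 also carries the lactone oxygen O8. The other bridgehead, C6, holds the lactone carbon C11, and it is bonded to C3 and C10. So O8 and C11 form the bridge from C4 to C6.

Now I write the reaction down as drawn: `CCOC(=O)[C:5]1=[CH:10][C@H:6]2[C:11](=O)[O:8][C@@H:4]1[C:9](C(F)(F)F)=[CH:3]2>>O=[C:11]=[O:8].CCOC(=O)[c:5]1[cH:4][c:9](C(F)(F)F)[cH:3][cH:6][cH:10]1`.

As drawn, from left to right, this step is a retro-Diels-Alder loss of carbon dioxide from the bicyclic adduct of a 2-pyrone and an alkyne.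

I read the changes off the two sides. Two bonds break: C6-C11 and C4-O8. O8-C11 rises to a double bond in the departing carbon dioxide. What remains is a benzene ring that carries the ester group and the trifluoromethyl group. I commit to that and move on to the energies.

The forecaster reasoned that the reaction energy should be strongly negative. It reasoned that a bicyclic frame with two isolated alkenes would give way to a benzene ring and carbon dioxide. The forecaster pictured both bonds stretching in one concerted fragmentation. The forecaster reasoned that the saddle point would already gain some delocalisation over the ring carbons, and that this would lower the barrier. The forecaster thought the ester group and the trifluoromethyl group should lower it slightly as well.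

Before any number I fix the convention: energies are given in electronic energy at ωB97M-V/def2-TZVP//B3LYP-D3(BJ)/def2-SVP in the gas phase, unless something else is named, and a barrier is counted from the reactant at its lowest located minimum.

I begin with the bare climb, and the calculation arrives at a barrier in electronic energy above the reactant at its lowest located minimum at ωB97M-V/def2-TZVP//B3LYP-D3(BJ)/def2-SVP in the gas phase that comes to 19.3 kcal/mol.

The blind forecast of 27.0 kcal/mol for the barrier in electronic energy above the reactant at its lowest located minimum at ωB97M-V/def2-TZVP//B3LYP-D3(BJ)/def2-SVP in the gas phase lies 7.7 kcal/mol over the calculated value.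

Next I add the vibrations, which brings me to a barrier in electronic energy with zero-point energy above the reactant at its lowest located minimum at ωB97M-V/def2-TZVP//B3LYP-D3(BJ)/def2-SVP in the gas phase that comes to 17.5 kcal/mol.

The enthalpy of activation is the difference in heat content between the saddle point and the reactant at constant pressure.

For this quantity I note a barrier in enthalpy above the reactant at its lowest located minimum at ωB97M-V/def2-TZVP//B3LYP-D3(BJ)/def2-SVP in the gas phase that comes to 17.6 kcal/mol.

Free energy is my next stop, with a barrier in free energy (harmonic, 1 atm) above the reactant at its lowest located minimum at ωB97M-V/def2-TZVP//B3LYP-D3(BJ)/def2-SVP in the gas phase that comes to 17.3 kcal/mol.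

Changing the standard state, I write a barrier in free energy (harmonic, 1 M) above the reactant at its lowest located minimum at ωB97M-V/def2-TZVP//B3LYP-D3(BJ)/def2-SVP in the gas phase that comes to 17.3 kcal/mol.

Now the low modes, where I find a barrier in free energy (low modes after Grimme, 1 atm) above the reactant at its lowest located minimum at ωB97M-V/def2-TZVP//B3LYP-D3(BJ)/def2-SVP in the gas phase that comes to 17.3 kcal/mol.

The same treatment at the other standard state leaves me with a barrier in free energy (low modes after Grimme, 1 M) above the reactant at its lowest located minimum at ωB97M-V/def2-TZVP//B3LYP-D3(BJ)/def2-SVP in the gas phase that comes to 17.3 kcal/mol.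

That settles the kinds of energy, so I turn to the level of theory and keep the geometries.

With the saddle point and the minima on both sides kept as optimised at B3LYP-D3(BJ)/def2-SVP, the barrier in electronic energy above the reactant at its lowest located minimum in the gas phase comes to 14.8 kcal/mol at B3LYP-D3(BJ)/def2-SVP, 13.1 kcal/mol at B3LYP-D3(BJ)/def2-TZVP, 19.3 kcal/mol at M06-2X/6-311+G(d,p), 18.4 kcal/mol at PBE0-D3(BJ)/def2-SVP and 19.3 kcal/mol at ωB97M-V/def2-TZVP.

I take the shifts one at a time.

Going from B3LYP-D3(BJ)/def2-SVP to B3LYP-D3(BJ)/def2-TZVP//B3LYP-D3(BJ)/def2-SVP, in electronic energy in the gas phase, lowers the barrier, counted from the reactant at its lowest located minimum, by 1.7 kcal/mol.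

Going from B3LYP-D3(BJ)/def2-SVP to PBE0-D3(BJ)/def2-SVP//B3LYP-D3(BJ)/def2-SVP, in electronic energy in the gas phase, raises the barrier, counted from the reactant at its lowest located minimum, by 3.6 kcal/mol.

Going from B3LYP-D3(BJ)/def2-SVP to M06-2X/6-311+G(d,p)//B3LYP-D3(BJ)/def2-SVP, in electronic energy in the gas phase, raises the barrier, counted from the reactant at its lowest located minimum, by 4.5 kcal/mol.

Where does the step lead?

I find a reaction energy in electronic energy between the minima at the two ends of the path at ωB97M-V/def2-TZVP//B3LYP-D3(BJ)/def2-SVP in the gas phase that comes to -48.1 kcal/mol.

I also find a reaction energy in electronic energy between the minima at the two ends of the path at B3LYP-D3(BJ)/def2-SVP in the gas phase that comes to -53.2 kcal/mol.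

I finish with a reaction energy in electronic energy between the separate, relaxed molecules of the two sides at ωB97M-V/def2-TZVP//B3LYP-D3(BJ)/def2-SVP in the gas phase that comes to -44.7 kcal/mol.

The blind forecast of -58.0 kcal/mol for the reaction energy in electronic energy between the separate, relaxed molecules of the two sides at ωB97M-V/def2-TZVP//B3LYP-D3(BJ)/def2-SVP in the gas phase lies 13.3 kcal/mol under the calculated value.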